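`c1c(C(N(c2ccc(F)c([c:5]2)[C@]23N=C(N)SC[C@@H]3CCC2)C[CH:8]=[CH2:3])=O)ncc(F)c1`

Student: How hard is this step for the aryl radical, and where does it finish?

Tutor: Which carbon does C5 have to reach, and how close to it does C5 stand at the saddle point? Begin with the step as drawn: `c1c(C(N(c2ccc(F)c([c:5]2)[C@]23N=C(N)SC[C@@H]3CCC2)C[CH:8]=[CH2:3])=O)ncc(F)c1>>C1SC(N)=N[C@@]2([C@H]1CCC2)c1[c:5]2[CH2:3][CH:8]CN(c2ccc1F)C(=O)c1ncc(F)cc1`. On the left, C5 is the radical carbon of the benzene ring. One of its neighbours in that ring carries the amide nitrogen, and the other carries the fused ring system with the sulfur and the amino group. The amide nitrogen bears an allyl group and a carbonyl group attached to a fluorinated pyridine ring. In the allyl group, C8 is the inner alkene carbon and C3 is the terminal methylene carbon. What happens here is a closure of a six-membered ring by an aryl radical onto an allyl group. On the right, C3-C5 forms. C3-C8 becomes a single bond, and the unpaired electron stands on C8.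

So there are two bonds to watch. How far apart are C3 and C5 at the saddle, and what is the length of C3-C8 there? The computation returns a C3-C5 separation of 2.28 Å at the transition state, beside C3-C8 measuring 1.35 Å at the saddle. For the alkene bond, the reactant has a C3-C8 distance of 1.32 Å at the path's start. The product has C3-C8 at 1.50 Å in the path's last minimum, beside a C3-C5 separation of 1.52 Å at the product end of the path.

Now for the energy of the step. Throughout, gas-phase free energy (298 K and 1 atm, low modes treated after Grimme) is meant, counted from the minimum on the reactant side. The neural network potential OrbMol v2 provided coordinates and energies. How high is the climb to the transition state? Closing this ring has a barrier of 9.5 kcal/mol. And where does the step finish? The closure comes with a reaction energy of -25.6 kcal/mol, from one end of the path to the other. The barrier rests on a single initial conformer. The potential was built to copy ωB97M-V/def2-TZVPD.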